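`[H]/N=[CH:1]/C.C#C[C:4](C)=[O:6]`

Ring first: at the saddle point the reacting atoms C1, C4, O6 and H1 make a ring of four atoms, in this reaction: `[H]/N=[CH:1]/C.C#C[C:4](C)=[O:6]>>[H]/N=[C:1](/C)[C:4](C)(C#C)[OH:6]`. The steps of one class all share one pattern of changing bonds between the same elements; in this step a carbon-carbon bond forms, a hydrogen-oxygen bond forms, a carbon-hydrogen bond breaks and a carbon-oxygen double bond becomes a single bond; the members are steps that start from two molecules, taken from a public data set and computed anew. For the class it counts which bonds change and which of them share an atom, nothing else in the molecules; no member has more than 10 non-hydrogen atoms.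

The first molecule, `[H]/N=[CH:1]/C`, is a small imine. Its C1 carries a methyl group and H1 and is double-bonded to a nitrogen, and that nitrogen carries a hydrogen of its own. The second molecule, `C#C[C:4](C)=[O:6]`, is a ketone. Its carbonyl carbon C4 is double-bonded to O6 and carries a methyl group and an ethynyl group, which ends in a terminal hydrogen. Both molecules are neutral as drawn, with no formal charge on any atom. Now the bonds, by label: C1-H1 breaks, O6-H1 forms, C4-C1 forms, and C4-O6 drops to a single bond. New in the product, `[H]/N=[C:1](/C)[C:4](C)(C#C)[OH:6]`, is the link between the two carbons: C1 bears C4 where it bore H1, and C4 is a saturated carbon with four neighbours, namely C1, O6, the methyl group and the ethynyl group. O6 is now a hydroxyl oxygen bearing the former H1.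

B3LYP-D3(BJ)/def2-SVP, gas phase, for energies, geometries and harmonic frequencies alike; in this class two molecules meet at the saddle point, and both barriers count from the separated molecules. A barrier with zero-point energy is the electronic barrier plus the change in the energy that vibrations retain at absolute zero. This step's barrier goes from 73.6 kcal/mol in electronic energy to 70.8 kcal/mol with zero-point energy: by -2.8 kcal/mol. -2.0 kcal/mol is the median correction over 86 of the class's steps, and -2.9 kcal/mol to -1.0 kcal/mol holds four in five of them; the step told here lies inside that range. Taking 2.0 kcal/mol off the electronic barrier of each of these steps gave the one with zero-point energy to within 1.0 kcal/mol in at least four cases in five: the margin to keep. Applied here the rule yields 71.6 kcal/mol, the calculation 70.8 kcal/mol; that leaves 0.8 kcal/mol, which is inside the margin.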